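`C[Si](C)(C)O[C:3]1=[CH:7][C@@H:4](C)[S:1](=O)(=O)[CH2:2]1>>C[Si](C)(C)O[C:3](/[CH:7]=[CH:4]/C)=[CH2:2].O=[S:1]=O`

`C[C@H:4]1[CH:7]=[C:3](c2ccco2)[CH2:2][S:1]1(=O)=O>>C/[CH:4]=[CH:7]/[C:3](c1ccco1)=[CH2:2].O=[S:1]=O`

The two reactions shown share their class: either one, taken from left to right as drawn, is a cheletropic loss of sulfur dioxide from a 3-sulfolene to a diene.

Same in both the trimethylsiloxy member and the 2-furyl member: the left-hand side is one molecule, a five-membered ring of S1, C2, C3, C7 and C4, with two oxygens on S1 and a methyl group on C4. The right-hand side is two molecules: an open-chain diene, and sulfur dioxide, which holds S1 and its two oxygens. Two bonds break, C4-S1 and C2-S1, and with them the ring is gone. The right-hand side has two double bonds that the left-hand side lacks: C3-C2 rises to a double bond, and C4-C7 rises to a double bond. C7-C3 drops to a single bond. The one changed group is the one on C3. In the trimethylsiloxy member it is trimethylsiloxy, attached to C3 through its oxygen; in the 2-furyl member it is 2-furyl, attached to C3 through a ring carbon. On the left, C3 is a ring atom next to C2, which carries a breaking bond, and two atoms along from C4 by way of C7. On the right, the group sits on the inner diene carbon C3, between C2 and C7, and both of those bonds have changed order.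

Reactants and products keep the structures optimised at B3LYP-D3(BJ)/def2-SVP, at whichever level their energy is computed; two reaction energies within 1.0 kcal/mol of each other are too close to call; otherwise the more negative one is named as the lower; the reaction energies compared are electronic ones, for the gas phase; for both members the reaction energy is taken between the separate, relaxed molecules of the two sides, right-hand side less left-hand side.

For the reaction energy at B3LYP/def2-SVP the calculation returns 0.1 kcal/mol for the trimethylsiloxy member and 4.5 kcal/mol for the 2-furyl member: the trimethylsiloxy member is lower in reaction energy by 4.4 kcal/mol.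

At B3LYP-D3(BJ)/def2-SVP the reaction energy of the trimethylsiloxy member is 8.6 kcal/mol and that of the 2-furyl member 12.0 kcal/mol, so that the trimethylsiloxy member lies 3.4 kcal/mol lower.

Subtracting the trimethylsiloxy member's reaction energy from the 2-furyl member's gives the energy of a formal exchange: the 2-furyl member's reaction forwards, the trimethylsiloxy member's backwards.

On going from B3LYP/def2-SVP to B3LYP-D3(BJ)/def2-SVP the reaction energy of the trimethylsiloxy member shifts by +8.5 kcal/mol, the one of the 2-furyl member by +7.5 kcal/mol; the difference was +4.4 kcal/mol and becomes +3.4 kcal/mol: a change of 1.0 kcal/mol.

Within the class (438 counted pairs from 294 reactions), a reaction energy shifts by 7.8 kcal/mol in the median, a difference by 0.4 kcal/mol (sizes only); eight in ten differences change by 1.1 kcal/mol at most; 334 pairs can be ranked at B3LYP/def2-SVP, and at B3LYP-D3(BJ)/def2-SVP the ranking is unchanged in 312, reversed in none and lost, as too close, in 22; this pair is one of the pairs counted for the class.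

If a pair is a new one of this class, take the difference at B3LYP-D3(BJ)/def2-SVP to be its value at B3LYP/def2-SVP: within 1.1 kcal/mol of that value eight times out of ten; of the 334 ranked pairs the ranking survives in 312; one reaction energy alone shifts by 7.8 kcal/mol in the median, at least double the 0.4 kcal/mol of a difference; the 1.1 kcal/mol reflects how the differences scatter, not how accurate either level is.

For this pair the rule is off by 1.0 kcal/mol, a miss within the 1.1 kcal/mol that covers eight pairs in ten; at B3LYP/def2-SVP as at B3LYP-D3(BJ)/def2-SVP, the lower reaction energy belongs to the trimethylsiloxy member.

How often such an estimate holds was counted on some computed cases of the class; for further cases it may hold less often.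

B3LYP-D3(BJ)/def2-SVP puts the reaction energies too low: on the same geometries ωB97M-V/def2-TZVP gives +16.6 kcal/mol for the trimethylsiloxy member and +20.1 kcal/mol for the 2-furyl member.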